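`CS[Si:7]SC.C[SiH3:2]`

Two methylthio groups sit on Si7 and a methyl group sits on Si2, next to the hydrogen H2, in `CS[Si:7]SC.C[SiH3:2]>>CS[SiH:7](SC)[SiH2:2]C`. On the left, Si7 carries those two sulfurs and nothing else, while Si2 also keeps two further hydrogens. On the right, Si7 holds both sulfurs, Si2 and the former H2. Si7-Si2 forms, Si7-H2 forms and Si2-H2 breaks.

The step drawn here, read from left to right, is an insertion of a silylene into the Si-H bond of a hydrosilane. The silylene in this step bears a hetero atom on its silicon.

The forecaster reasoned that the two sulfur atoms donate lone-pair density into the empty p orbital on Si7. It reasoned that this donation would lift the barrier above that of the parent silylene. The forecaster judged sulfur a weaker donor than nitrogen or oxygen, and it expected the barrier to stay low. The forecaster argued that two strong bonds replace one and that divalent silicon becomes tetravalent, and it expected a strongly downhill step. It reasoned that the thio groups would lose their conjugation with the silylene in the product, and it expected that loss to shrink the exothermicity somewhat.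

How high is the climb from these two molecules? Energies are given in electronic energy at ωB97M-V/def2-TZVP//B3LYP-D3(BJ)/def2-SVP in the gas phase, unless something else is named, and a barrier is counted from the separated molecules. The climb to the saddle point comes out as a barrier in electronic energy above the separated molecules at ωB97M-V/def2-TZVP//B3LYP-D3(BJ)/def2-SVP in the gas phase that comes to 13.8 kcal/mol. The blind forecast of 10.0 kcal/mol for the barrier in electronic energy above the separated molecules at ωB97M-V/def2-TZVP//B3LYP-D3(BJ)/def2-SVP in the gas phase came out 3.8 kcal/mol too low.

A chemist can also start the count somewhere else, because the two partners form a complex on the way in. Starting there, the calculation reports a barrier in electronic energy above the complex of the two partners at ωB97M-V/def2-TZVP//B3LYP-D3(BJ)/def2-SVP in the gas phase that comes to 17.5 kcal/mol.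

Now take the gap between the two starting points at the method used for the geometries. Counted from the complex of the two partners the barrier in electronic energy at B3LYP-D3(BJ)/def2-SVP in the gas phase is 5.7 kcal/mol higher than counted from the separated molecules. Keep basis-set superposition in mind: with a double-zeta basis, partners that sit close use each other's basis functions, so the complex and the saddle point both come out a few kcal/mol too low relative to the separated molecules.

Next come the same structures, left untouched, with the energy worked out by other methods. With the saddle point and the minima on both sides kept as optimised at B3LYP-D3(BJ)/def2-SVP, the barrier in electronic energy above the separated molecules in the gas phase comes to 14.9 kcal/mol at B3LYP-D3(BJ)/def2-SVP, 15.7 kcal/mol at B3LYP-D3(BJ)/6-31G(d), 13.8 kcal/mol at ωB97X-D/def2-SVP, 12.9 kcal/mol at ωB97X-D/def2-TZVP and 13.8 kcal/mol at ωB97M-V/def2-TZVP.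

Now the changes one at a time. Changing the basis alone, set against B3LYP-D3(BJ)/def2-SVP, B3LYP-D3(BJ)/6-31G(d)//B3LYP-D3(BJ)/def2-SVP moves the barrier, counted from the separated molecules, by 0.8 kcal/mol, which counts as about the same, both in electronic energy in the gas phase. Changing the functional, set against B3LYP-D3(BJ)/def2-SVP, ωB97X-D/def2-SVP//B3LYP-D3(BJ)/def2-SVP lowers the barrier, counted from the separated molecules, by 1.1 kcal/mol, both in electronic energy in the gas phase. Changing the functional and the basis, set against B3LYP-D3(BJ)/def2-SVP, ωB97X-D/def2-TZVP//B3LYP-D3(BJ)/def2-SVP lowers the barrier, counted from the separated molecules, by 2.0 kcal/mol, both in electronic energy in the gas phase.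

That leaves where the step leads. The path closes with a -25.3 kcal/mol reaction energy in electronic energy between the minima at the two ends of the path at ωB97M-V/def2-TZVP//B3LYP-D3(BJ)/def2-SVP in the gas phase. The calculation also has a -24.4 kcal/mol reaction energy in electronic energy between the minima at the two ends of the path at B3LYP-D3(BJ)/def2-SVP in the gas phase. The step also shows a -28.9 kcal/mol reaction energy in electronic energy between the separate, relaxed molecules of the two sides at ωB97M-V/def2-TZVP//B3LYP-D3(BJ)/def2-SVP in the gas phase. The blind forecast of -40.0 kcal/mol for the reaction energy in electronic energy between the separate, relaxed molecules of the two sides at ωB97M-V/def2-TZVP//B3LYP-D3(BJ)/def2-SVP in the gas phase came out 11.1 kcal/mol too low.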